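Question: for the step `CS[C:7](=[S:2])[O:1][CH2:4]/[CH:8]=[CH:3]/Oc1ccccc1>>CS[C:7]([S:2][C@H:3](Oc1ccccc1)[CH:8]=[CH2:4])=[O:1]`, what does the transition state look like, and how high is the barrier?

Answer: C7 carries a methylthio group, the doubly bonded S2 and the single-bonded O1. O1 leads to the methylene carbon C4, C4 is joined to C8, and C8 is double-bonded to C3, which bears the phenoxy group. As drawn, from left to right, this step is a [3,3] rearrangement of an O-allylic thiono compound to the S-allylic thiolo compound, drawn as one step. S2-C3 forms and O1-C4 breaks. Going by the drawn product, C7-O1 rises to a double bond, S2-C7 drops to a single bond, C4-C8 rises to a double bond and C8-C3 drops to a single bond. The carbon that takes up sulfur thus bears the phenoxy group, while the carbon that gives up oxygen bears two hydrogens. What are the lengths of the two bonds at the saddle point, which of them has come further, and where does charge go?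

The calculation locates a saddle point with a single imaginary frequency of 244i cm-1, and the ring of six reacting atoms there is a chair. The optimised structure has lengths of 2.79 Å for S2-C3 and 2.06 Å for O1-C4 at the transition state. For scale, the reactant has O1-C4 measuring 1.45 Å at the reactant end of the path, and the product has S2-C3 measuring 1.90 Å at the product end of the path. In what follows, charges are IAO charges and bond orders are Wiberg bond orders in the IAO basis, at B3LYP-D3(BJ)/def2-SVP. At the saddle point, S2-C3 has made 22% of its change in bond order at the transition state, and O1-C4 has made 68% of its change in bond order. Along the path S2-C3 lags behind O1-C4. On the position of this point, the saddle point is central, and the path has a single stage.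

Which atom takes up charge as O1-C4 stretches? The departing oxygen shows O1 with a charge of -0.29 e at the reactant end of the path and O1 with a charge of -0.42 e at the transition state. C3, the carbon facing S2, shows C3 with a charge of 0.08 e at the reactant end of the path and C3 with a charge of 0.17 e at the transition state.

How high is the climb to this point, and where does the step end? For the energies, the setting, unless another is named: electronic energy, ωB97M-V/def2-TZVP//B3LYP-D3(BJ)/def2-SVP, the gas phase, with a barrier measured from the reactant at its lowest located minimum. The calculation gives a barrier of 26.3 kcal/mol above the reactant at its lowest located minimum, in electronic energy at ωB97M-V/def2-TZVP//B3LYP-D3(BJ)/def2-SVP in the gas phase. The step ends with a reaction energy that comes to -10.3 kcal/mol between the reactant and the product, each at its lowest located minimum, in electronic energy at ωB97M-V/def2-TZVP//B3LYP-D3(BJ)/def2-SVP in the gas phase.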